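Take the reaction `[CH2:1]=[N+:3]=[N-:4].O=[N+]([O-])/[CH:7]=[CH:8]/C1CC1>>O=[N+]([O-])[C@H:7]1[CH2:1][N:3]=[N:4][C@@H:8]1C1CC1` and ask which bonds have to be made: C1-C7 and N4-C8. As drawn, from left to right, this step is a 1,3-dipolar cycloaddition of a diazo compound to an alkene. What are the two molecules? On the left you have diazomethane, `[CH2:1]=[N+:3]=[N-:4]`, a chain of three heavy atoms: C1 carries two hydrogens and a double bond to N3, N3 carries a formal plus charge and a double bond to N4, and N4, at the end of the chain, carries a formal minus charge. Its partner, `O=[N+]([O-])/[CH:7]=[CH:8]/C1CC1`, is an alkene. C7 bears a nitro group and one hydrogen, C8 bears a cyclopropyl group and one hydrogen, and the two groups are drawn trans across the C7-C8 double bond. Which atoms meet? The methylene end C1 meets C7, and the terminal nitrogen N4 meets C8. What gives way? C1-N3 drops to a single bond, and C7-C8 drops to a single bond. N3-N4 is drawn as a double bond on both sides of the arrow. What do you have on the right? You have a new ring of C1, N3, N4, C8 and C7, five atoms in all, with the formal charges of the diazo unit gone. C1 now bears two hydrogens and stands between C7 and N3, C7 bears the nitro group, C8 bears the cyclopropyl group, and each of those two carbons keeps its hydrogen and is drawn as a stereocentre. Geometries from B3LYP-D3(BJ)/def2-SVP; on them electronic energies in the gas phase, barriers from the separated molecules. The barrier of this step: 17.7 kcal/mol at B3LYP/def2-SVP; 10.7 kcal/mol at B3LYP-D3(BJ)/def2-SVP; the move, -7.0 kcal/mol. Of its class 633 steps are computed alike: for them that move has a median of -8.4 kcal/mol, and eight of ten lie between -10.2 kcal/mol and -6.8 kcal/mol: this step lies inside that span. A next step of this class computed alike: its barrier at B3LYP/def2-SVP plus the class's median, give or take 1.8 kcal/mol, is what to expect at B3LYP-D3(BJ)/def2-SVP: it held in eight of ten or more of these steps. Tried on this step: 9.3 kcal/mol expected, 10.7 kcal/mol found at B3LYP-D3(BJ)/def2-SVP: off by 1.4 kcal/mol, inside the allowance.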